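Four bonds are at stake in `CO[CH:5]=[C:1]=O.C1CO[CH:6]=[CH:2]C1>>CO[C@@H:5]1[C:1](=O)[C@H:6]2OCCC[C@@H:2]12`: C5-C2 and C1-C6 have to be made, while C5-C1 and C6-C2 each have to give up a double bond.

The step drawn here, read from left to right, is a [2+2] cycloaddition of a ketene with an alkene to a cyclobutanone.

What are the two molecules? The ketene is `CO[CH:5]=[C:1]=O`. Its chain of cumulated double bonds runs from C5 through C1 to a terminal oxygen. C5 carries one hydrogen and a methoxy group, and C1 carries no hydrogen. The alkene is `[CH:2]1=[CH:6]OCCC1`, a six-membered ring of five carbons and one oxygen. Its double bond is C6-C2. C6 carries one hydrogen and the ring oxygen. C2 carries one hydrogen and a ring methylene group. Three methylene groups in a row link C2 back to the ring oxygen.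

Which atoms are joined? C5-C2 forms, linking the methoxy-bearing carbon of the ketene to the alkene carbon that bears the methylene group. C1-C6 forms, linking the central carbon of the ketene to the alkene carbon that bears the ring oxygen.

What becomes of the double bonds? C5-C1 drops to a single bond, and C6-C2 drops to a single bond. The double bond from C1 to its oxygen stands in the product as drawn, and no bond breaks.

What is new in the product? `CO[C@@H:5]1[C:1](=O)[C@H:6]2OCCC[C@@H:2]12` holds a four-membered ring of C5, C1, C6 and C2, fused to the six-membered ring through C6-C2. C1 is now the ketone carbon of that ring, and C5, C6 and C2 are drawn as stereocentres.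

The geometries come from B3LYP-D3(BJ)/def2-SVP; the barriers, electronic energies in the gas phase, count from the separated molecules. This step's barrier is 18.8 kcal/mol at B3LYP/def2-SVP and 12.1 kcal/mol at B3LYP-D3(BJ)/def2-SVP: it moves by -6.7 kcal/mol. For that change the class's median is -6.1 kcal/mol over 86 steps computed alike; eight of ten lie between -7.0 kcal/mol and -5.3 kcal/mol; this step lies inside that span. In eight of ten or more of these steps the class's median, added to the barrier at B3LYP/def2-SVP, gave the barrier at B3LYP-D3(BJ)/def2-SVP to within 0.9 kcal/mol: on a next step of the class computed alike allow for that much. For this step too the sum came within the allowance: 12.7 kcal/mol, 0.6 kcal/mol from its barrier at B3LYP-D3(BJ)/def2-SVP.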